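`CC(N)(C[CH:2](C)O)[C:8](O)=[O:7]`

The ring of atoms in which the bonds change has four members at the saddle point, C2, H2, O7 and C8, and it belongs to the step `CC(N)(C[CH:2](C)O)[C:8](O)=[O:7]>>CC1(N)C[C:2](C)(O)[C:8]1(O)[OH:7]`. The steps of one class all share one pattern of changing bonds between the same elements; in this step a carbon-carbon bond forms, a hydrogen-oxygen bond forms, a carbon-hydrogen bond breaks and a carbon-oxygen double bond becomes a single bond; the members are steps that start from one molecule, taken from two public data sets and computed anew. The class takes in which changing bonds share an atom and leaves out all else in a structure; in size the members go up to 10 non-hydrogen atoms. The reactant `C[CH:2](O)CC(C)(N)[C:8](=[O:7])O` is an open-chain amino acid with a secondary alcohol on its chain. C2 is the alcohol carbon: it bears the hydroxyl group of the alcohol, a methyl group, the hydrogen H2 and a methylene group. C8 is the carboxyl carbon, and it bears a hydroxyl group and the doubly bonded O7. O7 has no hydrogen in the reactant and is bonded to C8 alone. The methylene group on C2 leads to a quaternary carbon that carries a methyl group and an amino group, and C8 is bonded to this quaternary carbon. Two atoms therefore separate C2 from C8 along the chain. In this one step, C2-H2 breaks, O7-H2 forms, C8-O7 drops to a single bond and C2-C8 forms. The product `CC1(N)C[C:2](C)(O)[C:8]1(O)[OH:7]` holds a new four-membered carbon ring, closed by C2-C8. C2 now has a methyl group, a hydroxyl group and two ring bonds; C8 has two hydroxyl groups, one of them O7 with the former H2, and two ring bonds. The two barriers are taken from the minimum at the reactant end of the path; one level serves throughout, B3LYP-D3(BJ)/def2-SVP, for geometries and harmonic frequencies too; free energies are for an ideal gas at 1 atm, 298.15 K; in this class one molecule passes through the saddle point. From electronic to Gibbs free energy a barrier adds three changes: zero-point energy, thermal enthalpy, and entropy times minus the temperature. This step's barrier is 93.4 kcal/mol in electronic energy and 88.3 kcal/mol in free energy: a correction of -5.1 kcal/mol. The class is counted over 96 steps: their median correction is -2.3 kcal/mol, and four in five of them fall between -3.3 kcal/mol and -1.1 kcal/mol; the step told here lies under that range. A margin of 1.2 kcal/mol around the electronic barrier less 2.3 kcal/mol took in at least four in five of these steps: keep it for a further step. What the median correction gives here, 91.1 kcal/mol, misses the computed 88.3 kcal/mol by 2.8 kcal/mol: outside the margin.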